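Two bonds have to be made in `C1C[N+:4]([O-:8])=[CH:2]C1.C[C:3]#[C:6]C1CCC1>>C[C:3]1=[C:6](C2CCC2)[C@H:2]2CCC[N:4]2[O:8]1`: C2-C6 and O8-C3. At the same atoms, C2-N4 drops to a single bond, and C6-C3, drawn as a triple bond on the left, is drawn as a double bond on the right. As drawn, from left to right, this step is a 1,3-dipolar cycloaddition of a nitrone to an alkyne.

The nitrone `[O-:8][N+:4]1=[CH:2]CCC1` is a five-membered ring. Its carbon C2 carries one hydrogen and is double-bonded to N4, which also carries O8. As drawn, N4 bears a formal positive charge and O8 a formal negative one. The alkyne `C[C:3]#[C:6]C1CCC1` carries two different groups: C3 holds the methyl group and C6 holds the cyclobutyl ring. C6 takes C2 as its new partner, and C3 takes O8. The product `C[C:3]1=[C:6](C2CCC2)[C@H:2]2CCC[N:4]2[O:8]1` has a new ring running through C2, C6, C3, O8 and N4, joined to the old ring along C2-N4, and the formal charges on N4 and O8 are gone.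

Following these atoms along the path takes energies and bond orders, and both need their terms. What follows is electronic energy at B3LYP-D3(BJ)/def2-SVP in the gas phase, with each barrier counted from the complex of the two partners, wherever nothing else is named. The charges are IAO charges and the bond orders are of Wiberg's kind, in the IAO basis.

What separates C2 from C6, and O8 from C3, partway up the climb?
In the calculation, the point at 26% of the stretch of the path in which the bonds change has an electronic energy at B3LYP-D3(BJ)/def2-SVP in the gas phase of 15.2 kcal/mol above the complex of the two partners, with 2.38 Å for C2-C6 (bond order 0.16), 2.30 Å for O8-C3 (0.15).

Where along the stretch does the transition state lie?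
The transition state is reached at 43% of the stretch of the path in which the bonds change.

How high does that saddle point stand above the complex?
The calculation finds a barrier that comes to 17.9 kcal/mol in electronic energy above the complex of the two partners at B3LYP-D3(BJ)/def2-SVP in the gas phase. Beside it stands a barrier that comes to 20.5 kcal/mol in electronic energy above the complex of the two partners at ωB97M-V/def2-TZVP//B3LYP-D3(BJ)/def2-SVP in the gas phase.

Do the forming bonds C2-C6 and O8-C3 make this an early or a late transition state?
At the transition state the two forming bonds stand, on average, at 32% of their change in bond order; under 40% counts as early and over 60% as late, so it is early; the per cent of the stretch measures something else, the place on the way. The path has a single stage.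

How long are C2-C6 and O8-C3 at the far side of the stretch, and what bond orders do they carry there?
The point at 100% of the stretch of the path in which the bonds change has an electronic energy at B3LYP-D3(BJ)/def2-SVP in the gas phase of 25.7 kcal/mol below the complex of the two partners, with 1.58 Å for C2-C6 (bond order 0.95), 1.42 Å for O8-C3 (0.99). From the point at 100% of that stretch the energy has 12.0 kcal/mol yet to fall to the minimum at the product end of the path. The step has a reaction energy of -37.7 kcal/mol in electronic energy between the minima at the two ends of the path at B3LYP-D3(BJ)/def2-SVP in the gas phase.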